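`O=C(c1ccccc1OCc1ccccc1)[N:5](C(C)C)[C@@H:4]1[CH2:2][CH2:3][CH2:1][C@@H:8]([CH2:7]1)[NH2:6]`

The part that moves is the saturated carbon ring C4-C2-C3-C1-C8-C7, shown here in its molecule: `O=C(c1ccccc1OCc1ccccc1)[N:5](C(C)C)[C@@H:4]1[CH2:2][CH2:3][CH2:1][C@@H:8]([CH2:7]1)[NH2:6]`. The motion is a cyclohexane ring passing out of its chair. Two ring carbons carry all the decoration, and both are bonded to the methylene C7. On C4 sits N5, an amide nitrogen that also holds an isopropyl group and a benzoyl group with a benzyloxy group on the ring position beside the carbonyl. On C8 sits N6, a free primary amine. The methylenes C2, C3 and C1 complete the ring on the far side and carry no substituents. OrbMol v2 (a neural network potential) supplied the energies and structures. The drawing fixes the stereocentres at C4 and C8, yet it leaves several questions open for a colleague planning around this scaffold. Do the two nitrogens start axial or equatorial? Which ring shapes does the path link? How deep is the pucker at each point? What does the climb cost, and where does it end? N5 on C4 is equatorial and N6 on C8 is equatorial in the starting chair. From the chair the ring moves to a boat-like form. The ring's puckering amplitude goes from 0.58 Å in the chair to 0.59 Å at the top and to 0.77 Å in the boat-like form. Numbers mean gas-phase electronic energy, measured from the first minimum. Leaving the chair, the ring makes a climb of 10.5 kcal/mol to the saddle point. The path was traced from a single initial conformer. The second minimum sits 6.5 kcal/mol above the first. The potential approximates ωB97M-V/def2-TZVPD. The boat-like form faces 4.0 kcal/mol for the reverse step. This is the first leg of a ring inversion; the way on to the other chair was not computed.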